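`C[C:4](=O)/[CH:2]=[CH:6]\[OH:8]`

A ring of four reacting atoms, C4, C2, C6 and O8, holds every bond change at the saddle point of `C[C:4](=O)/[CH:2]=[CH:6]\[OH:8]>>C[C:4](=O)[OH:8].[CH:6]#[CH:2]`. A class here gathers steps in which the same bonds change; in this step a carbon-oxygen bond forms, a carbon-carbon bond breaks, a carbon-oxygen bond breaks and a carbon-carbon double bond becomes a triple bond; its fellow members are steps that start from one molecule, from a public data set, recomputed here. The sorting looks at the changing bonds and at which of them share an atom, at nothing beyond in the molecule; the members hold up to 10 non-hydrogen atoms. The reactant is an open-chain molecule with four carbons in a row, an enol joined to a ketone. Its carbonyl carbon C4 bears a methyl group and the carbonyl oxygen, and its third neighbour is C2. C2 and C6 each carry one hydrogen and share a double bond. C6 also bears a hydroxyl group through O8, and as drawn this hydroxyl group and the acetyl group stand cis across the double bond. In the reactant C4 and O8 share no bond, and the chain between them runs through C2 and C6. The new bond C4-O8 forms between the hydroxyl oxygen and the carbonyl carbon. C4-C2 breaks, which parts the carbonyl carbon from its alkene neighbour. C6-O8 breaks, which parts the hydroxyl oxygen from C6. C6-C2 rises to a triple bond. One product is acetic acid, in which C4 now bears the hydroxyl group through O8. The other is acetylene, a separate molecule in which C2 and C6 each bear one hydrogen. Both barriers count from the minimum at the reactant end of the path, at B3LYP-D3(BJ)/def2-SVP in the gas phase, with geometries and harmonic frequencies of that level; in this class one molecule passes through the saddle point. At absolute zero the vibrations still hold energy, the zero-point energy; its change up to the saddle point corrects the electronic barrier. For this step the calculation gives 98.2 kcal/mol in electronic energy and 94.5 kcal/mol with zero-point energy: its correction is -3.7 kcal/mol. 78 of this class's steps give a median correction of -3.4 kcal/mol; their middle four fifths span -4.2 kcal/mol to -2.4 kcal/mol; the step told here lies inside that range. For a further step of the class: its electronic barrier less 3.4 kcal/mol, margin 1.0 kcal/mol: enough in at least four of five counted steps. Here: 94.8 kcal/mol with the median correction, 94.5 kcal/mol by the calculation: 0.3 kcal/mol apart, inside the margin.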